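`[CH2:5]=[CH:2][CH:7]=[CH2:9].C[N:3]=[O:1]`

Which ring of atoms do you follow in this step? At the saddle point the reacting atoms form a ring of six: C5, C2, C7, C9, O1 and N3, all labelled in the reaction as drawn, `[CH2:5]=[CH:2][CH:7]=[CH2:9].C[N:3]=[O:1]>>C[N:3]1[CH2:5][CH:2]=[CH:7][CH2:9][O:1]1`. As drawn, from left to right, this step is a hetero-Diels-Alder reaction of a diene with a heterodienophile. What are the two molecules? The diene is a chain of four carbons with double bonds C5-C2 and C7-C9; C5 and C9 are methylene ends, and C2 and C7 each carry one hydrogen. The heterodienophile has a double bond N3-O1, with a methyl group on N3 and nothing further on O1. Which bonds change? C5-N3 forms and C9-O1 forms. C5-C2 drops to a single bond, C7-C9 drops to a single bond, N3-O1 drops to a single bond, and C2-C7 rises to a double bond. What is new in the product? It has a six-membered ring, in which N3 now bears C5, O1 and its methyl group, and O1 now bears N3 and C9. One level throughout, B3LYP-D3(BJ)/def2-SVP, geometries and harmonic frequencies included; 298.15 K, ideal gases at 1 atm each; in this class two molecules meet at the saddle point; each barrier is taken from the separated molecules. Zero-point energy, thermal enthalpy and entropy all change on the way up; the first two changes, and minus the temperature times the third, make the electronic barrier a free energy of activation. In free energy the barrier of this step reads 19.3 kcal/mol, in electronic energy 4.5 kcal/mol: they differ by the correction, +14.8 kcal/mol. At the saddle point the two partners travel and tumble as one body; the free motion that is lost shows in the entropy term, +13.3 kcal/mol by itself. Counted over 630 of the class's steps, the correction has a median of +15.1 kcal/mol; the middle four fifths reach from +14.2 kcal/mol to +15.9 kcal/mol; the step told here lies inside that range. For a further step of the class: its electronic barrier plus 15.1 kcal/mol, margin 0.9 kcal/mol: enough in at least four of five counted steps. Checked on this step itself: 19.6 kcal/mol from the rule, 19.3 kcal/mol from the calculation, a distance of 0.3 kcal/mol, inside the margin. On the same geometries the more reliable ωB97M-V/def2-TZVP gives this step an electronic barrier of 13.8 kcal/mol.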